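On chloroketene, `O=[C:8]=[CH:4]Cl`, the end carbon C4 carries one chlorine atom and one hydrogen atom. C4 is doubly bonded to the central carbon C8, which in turn is doubly bonded to an oxygen atom that bears no label. On difluoroacetaldehyde, `[O:3]=[CH:9]C(F)F`, the formyl carbon C9 carries one hydrogen atom and a difluoromethyl group, and it is doubly bonded to the oxygen atom O3. The chlorine atom therefore stands directly on a reacting atom, whereas the two fluorine atoms stand on the carbon next to C9. Four atoms take part in the changes of bonding: C4 and C8 from chloroketene, C9 and O3 from the aldehyde.

Two bonds form between the molecules. C4-C9 forms, joining the end carbon to the formyl carbon, and C8-O3 forms, joining the central carbon to the aldehyde oxygen. In the same step, C4-C8 drops to a single bond and C9-O3 drops to a single bond. The double bond from C8 to the unlabelled oxygen atom appears unchanged in the drawn product.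

The product, `O=[C:8]1[O:3][C@H:9](C(F)F)[C@H:4]1Cl`, is a cyclic ester whose ring holds four atoms, three of them carbon and one oxygen. Going around the ring, C8 is joined to C4, C4 to C9, C9 to O3, and O3 back to C8. C8 is the carbonyl carbon of the ester, and O3 is its ring oxygen. The chlorine atom and a hydrogen atom remain on C4, and the difluoromethyl group and a hydrogen atom remain on C9. The two substituents thus lie on adjacent ring carbons, and the product is drawn with a defined configuration at each of them.

36 reactions that we have computed ourselves make up a card of this reaction's class: each, as drawn, a [2+2] cycloaddition of a ketene with a carbonyl compound to a beta-lactone, each with a path that joins its two ends; all of them pair a monosubstituted ketene with an aliphatic aldehyde, and vary in the group on the ketene's end carbon and in the group that bears the formyl group. At ωB97M-V/def2-TZVP//B3LYP-D3(BJ)/def2-SVP in the gas phase, all energies are electronic; a barrier counts from the separated molecules. The card's barriers have a median of 17.1 kcal/mol; eight of ten lie between 11.7 kcal/mol and 22.3 kcal/mol. With each member left out in turn, the median of the others misses its barrier by 3.3 kcal/mol on the mean and comes within two kcal/mol for 44% of them. Made without this reaction, the estimate is 17.2 kcal/mol. Its calculated barrier is 16.4 kcal/mol. Among the card's barriers this one lies inside the span that holds eight of ten. The estimate came out 0.8 kcal/mol too high, a miss smaller than the card's mean error of 3.3 kcal/mol. At the saddle point, C4-C9: between 2.17 Å and 2.48 Å in eight of ten of the card's reactions, 2.31 Å by the card's estimate, 2.17 Å in the calculation; C8-O3: between 1.66 Å and 1.99 Å in eight of ten of the card's reactions, 1.87 Å by the card's estimate, 1.98 Å in the calculation. The saddle point is early, judged by how far the bond changes have come.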